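Which groups sit at the reacting atoms of `Clc1ccccc1[C:4]#[N+:7][O-:5].C[C:8]1=[CH:3]C1>>C[C@@:8]12C[C@@H:3]1[C:4](c1ccccc1Cl)=[N:7][O:5]2`? C4 bears a chlorophenyl ring, with its chlorine on the ring carbon next to the one bound to C4; C8 bears a methyl group, and C3 bears one hydrogen.

As drawn, from left to right, this step is a 1,3-dipolar cycloaddition of a nitrile oxide to an alkene.

What is each molecule? The nitrile oxide `[O-:5][N+:7]#[C:4]c1ccccc1Cl` has the chain C4, N7, O5, with a triple bond C4-N7, a formal positive charge on N7 and a formal negative charge on O5. The alkene `C[C:8]1=[CH:3]C1` is a methylcyclopropene: a three-membered carbon ring with the double bond C3-C8 and a methylene carbon bound to both C3 and C8. The product `C[C@@:8]12C[C@@H:3]1[C:4](c1ccccc1Cl)=[N:7][O:5]2` is one molecule with no formal charges, in which a five-membered ring of C3, C4, N7, O5 and C8 shares the C3-C8 bond with the three-membered ring.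

Which bonds are new, and which are gone? C4-C3 forms, joining the carbon with the chlorophenyl ring to the carbon with the hydrogen. O5-C8 forms, joining the oxygen to the carbon with the methyl group. No bond between labelled atoms is gone. C4-N7 drops to a double bond, and C3-C8 drops to a single bond.

One set of geometries, optimised at B3LYP-D3(BJ)/def2-SVP, serves both levels; electronic energies in the gas phase are used throughout; by reaction energy is meant the difference between the separate, relaxed molecules of the two sides. The reaction energy of this step is -60.1 kcal/mol at B3LYP/def2-SVP, -67.4 kcal/mol at B3LYP-D3(BJ)/def2-SVP: the reaction energy shifts by -7.3 kcal/mol. For this class (1,539 counted steps), shifts run from -8.8 kcal/mol to -5.9 kcal/mol in eight cases of ten, with a median of -7.3 kcal/mol; this step is among those counted and lies inside that span. For a further step of this class, take 7.3 kcal/mol off its reaction energy at B3LYP/def2-SVP to estimate the one at B3LYP-D3(BJ)/def2-SVP, usually to within 1.5 kcal/mol (how far the span above reaches from its median); the margin is on the shift between the two levels alone, not on how accurate either level is. Worked on this step, -60.1 kcal/mol less 7.3 kcal/mol makes -67.4 kcal/mol: the value at B3LYP-D3(BJ)/def2-SVP, to the tenth.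

How often such an estimate holds was counted on some computed cases of the class; for further cases it may hold less often.

On the same geometries the more reliable ωB97M-V/def2-TZVP gives this step a reaction energy of -74.5 kcal/mol.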